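Look at what sits on the reacting atoms in `C[C:6](C(O)O[CH:7]=[O:3])([OH:5])[CH3:9]>>C[C:6](C(O)O[CH:7]([OH:3])[CH3:9])=[O:5]`: C6 carries the hydroxyl group O5-H5 and the methyl group C9, and C7 is the formyl carbon of an ester, double-bonded to O3. In this step a carbon-carbon bond forms, a hydrogen-oxygen bond forms, a carbon-carbon bond breaks, a hydrogen-oxygen bond breaks, a carbon-oxygen single bond becomes a double bond and a carbon-oxygen double bond becomes a single bond; the steps of its class, steps that start from one molecule, taken from two public data sets and computed anew, all share this pattern of bonds between the same elements. Membership goes by the changing bonds and by which of them share an atom, not by what else the molecule bears; the largest member has 10 non-hydrogen atoms. What is the reactant, then? It is a formate ester: the ester oxygen on C7 leads to a carbon bearing a hydroxyl group and a hydrogen, and that carbon is bonded to C6, a tertiary alcohol carbon that holds a further, unlabelled methyl group. Which bonds change? C9-C6 breaks and C7-C9 forms, which hands the methyl group C9 from C6 to C7. O5-H5 breaks and O3-H5 forms, which hands H5 from O5 to O3. C6-O5 rises to a double bond, and C7-O3 drops to a single bond. At the saddle point the reacting atoms form a ring of six atoms. What is new in the product? A ketone at C6 and a hemiacetal carbon at C7. The geometries come from B3LYP-D3(BJ)/def2-SVP; the barriers, electronic energies in the gas phase, count from the minimum at the reactant end of the path. The barrier of this step: 71.2 kcal/mol at B3LYP-D3(BJ)/def2-SVP; 76.0 kcal/mol at ωB97M-V/def2-TZVP; the move, +4.8 kcal/mol. Its class, 178 steps computed alike, has a median of +4.3 kcal/mol for that change, with eight of ten from +1.9 kcal/mol to +7.0 kcal/mol: this step lies inside that span. The barrier at ωB97M-V/def2-TZVP of a next step computed alike is estimated by its barrier at B3LYP-D3(BJ)/def2-SVP with the class's median added, give or take 2.7 kcal/mol: in the class itself that held for eight of ten or more of the steps. If nothing is added, this step's barrier at B3LYP-D3(BJ)/def2-SVP is 4.8 kcal/mol off the one at ωB97M-V/def2-TZVP; with the median added the sum reads 75.5 kcal/mol and misses by 0.5 kcal/mol: within the allowance. This step is itself among the 178 steps counted.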